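`CN1[CH2:9][CH:4]=[CH:5][CH2:7]1>>Cn1[cH:9][cH:4][cH:5][cH:7]1.[H][H]`

`CC(=O)O[C:5]1=[CH:4][CH2:9]N(C)[CH2:7]1>>CC(=O)O[c:5]1[cH:4][cH:9]n(C)[cH:7]1.[H][H]`

The two reactions shown share their class: either one, taken from left to right as drawn, is a loss of dihydrogen from a five-membered ring (a 1,4-elimination across the ring).

The single change between the two structures stands on C5: the hydrogen member carries a hydrogen atom there, and the acetoxy member carries an acetoxy group, bound to C5 through an oxygen atom. On the left-hand side of each reaction stands one molecule, a ring of one nitrogen atom and four carbon atoms, running from the nitrogen through C9, C4 and C5 to C7. C9 and C7 are methylene carbons, both bound to the nitrogen, and C4-C5 is drawn as a double bond. On the right-hand side stand two molecules: dihydrogen and a ring with two double bonds. For both members, the H9-H7 bond forms, H9-C9 breaks and C7-H7 breaks. In the ring, C9-C4 and C5-C7 each rise to a double bond, and C4-C5 drops to a single bond. The acetoxy group sits on C5 on both sides of the reaction. It therefore sits on an atom of two ring bonds that change, C4-C5 and C5-C7. C5 stands next to C7, the carbon of the C7-H7 bond. C4 separates C5 from C9, the carbon of the H9-C9 bond.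

A reaction energy is, for both members, the difference between the separate, relaxed molecules of the two sides, left-hand side subtracted from right-hand side; the reaction energies compared are electronic ones, for the gas phase; the same structures, those optimised at B3LYP-D3(BJ)/def2-SVP, are used at both levels; lower means more negative or less positive, and a lower member is named only where the two differ by more than 1.0 kcal/mol.

Taken at M06-2X/def2-TZVP, the reaction energy is 3.1 kcal/mol in the hydrogen member's case and 5.9 kcal/mol in the acetoxy member's, so that the hydrogen member lies 2.8 kcal/mol lower.

The reaction energies at ωB97M-V/def2-TZVP are 5.3 kcal/mol (the hydrogen member) and 8.0 kcal/mol (the acetoxy member); the hydrogen member's reaction energy is the lower of the two, by 2.7 kcal/mol.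

The difference, the acetoxy member's reaction energy less the hydrogen member's, is itself a reaction energy: that of a formal exchange, the acetoxy member's reaction run forwards and the hydrogen member's run backwards.

The step from M06-2X/def2-TZVP to ωB97M-V/def2-TZVP changes the reaction energy of the hydrogen member by +2.2 kcal/mol and that of the acetoxy member by +2.1 kcal/mol; that takes the difference from +2.8 kcal/mol to +2.7 kcal/mol: a change of 0.1 kcal/mol.

In this class, where 213 pairs of 178 reactions are counted, this change of level shifts a reaction energy by 1.3 kcal/mol and the difference within a pair by 0.1 kcal/mol, median sizes; in eight pairs out of ten the difference changes by at most 0.2 kcal/mol; a lower member is named at M06-2X/def2-TZVP in 90 pairs; at ωB97M-V/def2-TZVP that member stays lower in 87, gives way in none, and the call is too close in 3; that count includes this pair.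

For one more pair from the class, the difference at M06-2X/def2-TZVP serves as the estimate at ωB97M-V/def2-TZVP, to within 0.2 kcal/mol eight times out of ten; of the 90 ranked pairs the ranking survives in 87; for a single reaction energy the median shift is 1.3 kcal/mol, two times the difference's 0.1 kcal/mol or more; the counts compare one setting with the other and give no verdict on either level.

In this pair the difference changes by 0.1 kcal/mol, within the rule's 0.2 kcal/mol; the ranking is the same both times: the hydrogen member lies lower at M06-2X/def2-TZVP and at ωB97M-V/def2-TZVP.

How often such an estimate holds was counted on some computed cases of the class; for further cases it may hold less often.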